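A: With this ring and this alkyne, how high is the barrier, and how much does that number depend on the level of theory?

B: Start with what the drawing tells you. In `CC(C)(C)[c:5]1[n:7][n:9][cH:1][n:10][n:11]1`, a six-membered ring with four nitrogens, C5 carries a tert-butyl group, and C1, the carbon opposite it in the ring, carries a hydrogen. In `C[C:2]#[CH:4]`, C2 carries a methyl group and C4 carries a hydrogen, and a triple bond joins these two carbons. The step as drawn is `CC(C)(C)[c:5]1[n:7][n:9][cH:1][n:10][n:11]1.C[C:2]#[CH:4]>>CC(C)(C)[C@@:5]12[N:7]=[N:9][C@@H:1]([N:10]=[N:11]1)[CH:4]=[C:2]2C`.

The step drawn here, read from left to right, is a Diels-Alder reaction of an azine with an alkyne.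

Now read the two sides against each other. C5-C2 forms and C1-C4 forms, so the carbon with the tert-butyl group ends up bonded to the carbon with the methyl group, and the two carbons with hydrogens end up bonded to one another. In the product as drawn, C2-C4 is a double bond, and so are N7-N9 and N11-N10. C5 and C1 each hold their two nitrogens by single bonds.

The saddle point and the minima on both sides were optimised at B3LYP-D3(BJ)/def2-SVP, and every other level here is a single point on those geometries. Two questions are open. How high is the saddle point at the level of the geometry? And what number does each other level give?

Take the first question. Note the convention: what follows is electronic energy at B3LYP-D3(BJ)/def2-SVP in the gas phase, with each barrier counted from the separated molecules, wherever nothing else is named. For this step the calculation arrives at a barrier of 19.2 kcal/mol in electronic energy above the separated molecules at B3LYP-D3(BJ)/def2-SVP in the gas phase. Across the whole step it has a reaction energy of -36.0 kcal/mol in electronic energy between the separate, relaxed molecules of the two sides at B3LYP-D3(BJ)/def2-SVP in the gas phase.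

Now the second question. Begin by taking the dispersion term away, which leaves a barrier of 28.2 kcal/mol in electronic energy above the separated molecules at B3LYP/def2-SVP//B3LYP-D3(BJ)/def2-SVP in the gas phase. Across the whole step, the counterpart is a reaction energy of -25.9 kcal/mol in electronic energy between the separate, relaxed molecules of the two sides at B3LYP/def2-SVP//B3LYP-D3(BJ)/def2-SVP in the gas phase. At B3LYP-D3(BJ)/def2-SVP, in electronic energy, the D3(BJ) dispersion term lowers the barrier, counted from the separated molecules, by 9.0 kcal/mol.

The next level keeps the basis set and changes the functional. Here the saddle point stands at a barrier of 16.6 kcal/mol in electronic energy above the separated molecules at PBE0-D3(BJ)/def2-SVP//B3LYP-D3(BJ)/def2-SVP in the gas phase, and the step as a whole comes out with a reaction energy of -44.9 kcal/mol in electronic energy between the separate, relaxed molecules of the two sides at PBE0-D3(BJ)/def2-SVP//B3LYP-D3(BJ)/def2-SVP in the gas phase. Set against B3LYP-D3(BJ)/def2-SVP, PBE0-D3(BJ)/def2-SVP//B3LYP-D3(BJ)/def2-SVP lowers the barrier, counted from the separated molecules, by 2.6 kcal/mol; both barriers are in electronic energy in the gas phase.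

Two levels remain, and each has a different functional and a different basis set. One of them yields a barrier of 23.7 kcal/mol in electronic energy above the separated molecules at ωB97X-D/6-311+G(d,p)//B3LYP-D3(BJ)/def2-SVP in the gas phase. For the whole step it yields a reaction energy of -35.7 kcal/mol in electronic energy between the separate, relaxed molecules of the two sides at ωB97X-D/6-311+G(d,p)//B3LYP-D3(BJ)/def2-SVP in the gas phase. Set against B3LYP-D3(BJ)/def2-SVP, ωB97X-D/6-311+G(d,p)//B3LYP-D3(BJ)/def2-SVP raises the barrier, counted from the separated molecules, by 4.5 kcal/mol; both barriers are in electronic energy in the gas phase.

The remaining level yields a barrier of 24.4 kcal/mol in electronic energy above the separated molecules at ωB97M-V/def2-TZVP//B3LYP-D3(BJ)/def2-SVP in the gas phase. For the whole step, the calculation there has a reaction energy of -35.3 kcal/mol in electronic energy between the separate, relaxed molecules of the two sides at ωB97M-V/def2-TZVP//B3LYP-D3(BJ)/def2-SVP in the gas phase. Set against B3LYP-D3(BJ)/def2-SVP, ωB97M-V/def2-TZVP//B3LYP-D3(BJ)/def2-SVP raises the barrier, counted from the separated molecules, by 5.2 kcal/mol; both barriers are in electronic energy in the gas phase.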